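We start at the reactant end of the path, with the two molecules as drawn on the board: `CC(C)/[CH:9]=[S+:3]/[O-:8].C[C:6](c1ccoc1)=[CH2:1]>>CC(C)[C@H:9]1[S:3][O:8][CH2:1][C@@:6]1(C)c1ccoc1`.

As drawn, from left to right, this step is a 1,3-dipolar cycloaddition of a sulfine (a thiocarbonyl oxide) to an alkene.

Let us read the structures slowly. On the left, C9 carries an isopropyl group and one hydrogen and is double-bonded to S3. S3 bears the formal positive charge and is joined to O8, which bears the formal negative charge. That gives us a row of three atoms, C9, S3 and O8, with S3 in the middle. In the alkene, C6 carries a methyl group and a furan ring and is double-bonded to C1, a methylene end with two hydrogens. The alkene brings these two carbons to the row.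

Now the drawn product. Two bonds form: C9-C6 closes at one end of the row, and O8-C1 closes at the other. C9-S3 drops to a single bond, and C6-C1 drops to a single bond. Walking around the new ring, we pass C9, S3, O8, C1 and C6 and arrive back at C9. The furan ring and the methyl group stay on C6, and the isopropyl group stays on C9. Both C9 and C6 are drawn as stereocentres in the ring.

Two conventions go on the board next. Barriers are counted from the complex of the two partners; unless something else is named they are given in electronic energy, in the gas phase, at B3LYP-D3(BJ)/def2-SVP. Also, by bond order is meant the Wiberg bond order in the IAO basis.

How far apart do C9 and C6 stand, and O8 and C1, near the start of the stretch in which the bonds change? 3% into the stretch of the path in which the bonds change, the electronic energy at B3LYP-D3(BJ)/def2-SVP in the gas phase stands at 6.8 kcal/mol above the complex of the two partners; C9-C6 is 2.78 Å long (bond order 0.04), O8-C1 is 2.50 Å long (0.07).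

Where does the transition state lie on this path? The transition state lies at 49% of the stretch of the path in which the bonds change. Judged by how far the bond changes have come, the transition state is early. The path has a single stage.

The atoms C9, S3, O8, C1 and C6 form a ring of five at the transition state, and its shape is exo. Endo and exo go by the alkene's methyl group here, and not by its aryl group.

How high is that transition state? The climb comes out as a barrier in electronic energy above the complex of the two partners at B3LYP-D3(BJ)/def2-SVP in the gas phase that comes to 18.0 kcal/mol. Alongside it stands a barrier in electronic energy above the complex of the two partners at ωB97M-V/def2-TZVP//B3LYP-D3(BJ)/def2-SVP in the gas phase that comes to 26.5 kcal/mol.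

What lengths do C9-C6 and O8-C1 reach on the other side of the transition state? 76% into the stretch of the path in which the bonds change, the electronic energy at B3LYP-D3(BJ)/def2-SVP in the gas phase stands at 4.5 kcal/mol above the complex of the two partners; C9-C6 is 2.06 Å long (bond order 0.67), O8-C1 is 1.65 Å long (0.82).

The point at 76% of that stretch is not the path's end: its energy stands 30.0 kcal/mol above the minimum at the product end of the path. The calculation gives a reaction energy in electronic energy between the minima at the two ends of the path at B3LYP-D3(BJ)/def2-SVP in the gas phase that comes to -25.5 kcal/mol. Oxidised sulfur needs a larger basis than def2-SVP. This step's reaction energy is better taken from ωB97M-V/def2-TZVP, which on the same geometries gives -21.8 kcal/mol.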